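Two groups stand next to the reacting atoms in `COCc1ccc([C:8]#[N+:9][S-:5])cc1.C[CH:3]=[CH2:7]>>COCc1ccc([C:8]2=[N:9][S:5][CH2:7][C@@H:3]2C)cc1`: C8 carries a benzene ring with a methoxymethyl group in the para position, and C3 carries a methyl group. C7 is a methylene end, and S5 is a terminal atom with a formal negative charge, bonded to N9, which bears the formal positive charge.

The step drawn here, read from left to right, is a 1,3-dipolar cycloaddition of a nitrile sulfide to an alkene.

Reading across the arrow, C8-C3 forms and S5-C7 forms, so C8, N9, S5, C7 and C3 end up in a five-membered ring. C8-N9 drops to a double bond, and C3-C7 drops to a single bond. The saddle point of this step and the minima on both sides were optimised at B3LYP-D3(BJ)/def2-SVP, and every other level in this account is a single point on those geometries. What does the barrier come to at that level, and what at the others? How far does the number differ from one level to the next, and in which direction?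

Barriers are counted from the separated molecules; unless something else is named they are given in electronic energy, in the gas phase, at B3LYP-D3(BJ)/def2-SVP. For the level of the geometry, the calculation gives a 6.4 kcal/mol barrier in electronic energy above the separated molecules at B3LYP-D3(BJ)/def2-SVP in the gas phase. Take next the three levels built on one basis set. The first of them yields a 15.0 kcal/mol barrier in electronic energy above the separated molecules at B3LYP/6-31G(d)//B3LYP-D3(BJ)/def2-SVP in the gas phase. The second returns a 6.3 kcal/mol barrier in electronic energy above the separated molecules at B3LYP-D3(BJ)/6-31G(d)//B3LYP-D3(BJ)/def2-SVP in the gas phase. The third single point delivers a 10.1 kcal/mol barrier in electronic energy above the separated molecules at M06-2X/6-31G(d)//B3LYP-D3(BJ)/def2-SVP in the gas phase. Two levels with other basis sets remain. One of them leads to a 9.9 kcal/mol barrier in electronic energy above the separated molecules at ωB97X-D/def2-SVP//B3LYP-D3(BJ)/def2-SVP in the gas phase. The last single point comes out with a 7.5 kcal/mol barrier in electronic energy above the separated molecules at PBE0-D3(BJ)/def2-TZVP//B3LYP-D3(BJ)/def2-SVP in the gas phase.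

What separates the two ends of the step, the two starting molecules and the ring product? The level of the geometry assigns the step a reaction energy of -43.6 kcal/mol in electronic energy between the separate, relaxed molecules of the two sides at B3LYP-D3(BJ)/def2-SVP in the gas phase. Taken in the order used for the barriers, the single points begin with a reaction energy of -35.9 kcal/mol in electronic energy between the separate, relaxed molecules of the two sides at B3LYP/6-31G(d)//B3LYP-D3(BJ)/def2-SVP in the gas phase. Next in line stands a reaction energy of -44.8 kcal/mol in electronic energy between the separate, relaxed molecules of the two sides at B3LYP-D3(BJ)/6-31G(d)//B3LYP-D3(BJ)/def2-SVP in the gas phase. The third entry is a reaction energy of -49.7 kcal/mol in electronic energy between the separate, relaxed molecules of the two sides at M06-2X/6-31G(d)//B3LYP-D3(BJ)/def2-SVP in the gas phase. The fourth computed value is a reaction energy of -50.9 kcal/mol in electronic energy between the separate, relaxed molecules of the two sides at ωB97X-D/def2-SVP//B3LYP-D3(BJ)/def2-SVP in the gas phase. The series closes with a reaction energy of -51.3 kcal/mol in electronic energy between the separate, relaxed molecules of the two sides at PBE0-D3(BJ)/def2-TZVP//B3LYP-D3(BJ)/def2-SVP in the gas phase.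

How large is each difference in the barrier, measured against the level of the geometry? The levels come in the order already used. For the first single point, in electronic energy in the gas phase, the change from B3LYP-D3(BJ)/def2-SVP to B3LYP/6-31G(d)//B3LYP-D3(BJ)/def2-SVP raises the barrier, counted from the separated molecules, by 8.6 kcal/mol. Turning to the second, in electronic energy in the gas phase, the change from B3LYP-D3(BJ)/def2-SVP to B3LYP-D3(BJ)/6-31G(d)//B3LYP-D3(BJ)/def2-SVP moves the barrier, counted from the separated molecules, by 0.1 kcal/mol, which counts as about the same. For the third, in electronic energy in the gas phase, the change from B3LYP-D3(BJ)/def2-SVP to M06-2X/6-31G(d)//B3LYP-D3(BJ)/def2-SVP raises the barrier, counted from the separated molecules, by 3.7 kcal/mol. Among the two levels with other basis sets, in electronic energy in the gas phase, the change from B3LYP-D3(BJ)/def2-SVP to ωB97X-D/def2-SVP//B3LYP-D3(BJ)/def2-SVP raises the barrier, counted from the separated molecules, by 3.5 kcal/mol. For the last of the series, in electronic energy in the gas phase, the change from B3LYP-D3(BJ)/def2-SVP to PBE0-D3(BJ)/def2-TZVP//B3LYP-D3(BJ)/def2-SVP raises the barrier, counted from the separated molecules, by 1.1 kcal/mol.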